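`CC(C)[C@H:1]([CH:7]=[CH2:3])[N+:4](C)(C)[O-:8]>>CC(C)/[CH:1]=[CH:7]/[CH2:3][O:8][N:4](C)C`

`CCOC(=O)[C@@H:1]([CH:7]=[CH2:3])[N+:4](C)(C)[O-:8]>>CCOC(=O)/[CH:1]=[CH:7]/[CH2:3][O:8][N:4](C)C`

As drawn, from left to right, either reaction is a [2,3]-Meisenheimer rearrangement of an allylic amine oxide.

The isopropyl member and the ethoxycarbonyl member share one reacting framework: an allyl unit of C1, C7 and C3, with C1 bound to N4, and N4 carrying two methyl groups and the oxygen O8. N4 bears a formal positive charge and O8 a formal negative charge. C7 and C3 are joined by a double bond, which makes C3 a methylene end. C1 holds one hydrogen, C7, N4 and the varied group. In both reactions, C3-O8 forms and C1-N4 breaks. C7-C1 rises to a double bond, and C3-C7 drops to a single bond. The one group that is changed stands directly on C1, an atom of the breaking bond: in the isopropyl member it is an isopropyl group, and in the ethoxycarbonyl member it is an ethoxycarbonyl group, attached through its carbonyl carbon. Each product is a neutral molecule in which O8 links C3 to N4, and N4 retains both methyl groups. The varied group remains on C1, which now belongs to an alkene drawn trans, with C3 on the opposite side.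

The two barriers have the same kind of zero: the reactant at its lowest located minimum; gaps of 1.0 kcal/mol or less are left uncalled; one set of geometries, from B3LYP-D3(BJ)/def2-SVP, serves both kinds of energy, and the harmonic frequencies come from there too; all barriers here come from one level, B3LYP-D3(BJ)/def2-SVP, in the gas phase; a zero-point-corrected energy holds the electronic energy and the zero-point energy of the harmonic vibrations.

The isopropyl member comes to a barrier of 10.8 kcal/mol in electronic energy, the ethoxycarbonyl member to one of 3.2 kcal/mol; the ethoxycarbonyl member's is the lower by 7.6 kcal/mol.

For the isopropyl member the barrier in the zero-point-corrected energy is 9.5 kcal/mol, for the ethoxycarbonyl member it is 2.3 kcal/mol; the gap is 7.2 kcal/mol, and the lower barrier is the ethoxycarbonyl member's.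

The change from electronic energy to the zero-point-corrected energy moves the isopropyl member's barrier by -1.3 kcal/mol and the ethoxycarbonyl member's by -0.9 kcal/mol: the gap (the ethoxycarbonyl member's barrier less the isopropyl member's) goes from -7.6 kcal/mol to -7.2 kcal/mol and so moves by 0.4 kcal/mol.

Among 128 counted pairs that 81 reactions of the class form, the sizes of the moves have these medians: 1.6 kcal/mol for a barrier, 0.1 kcal/mol for a gap; for eight of ten gaps the move is 0.3 kcal/mol or less; the order that is called in electronic energy, in 64 pairs, stands in the zero-point-corrected energy in 62, is turned round in none and is too close to call in 2; this pair is one of those counted.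

When a further pair of the class is taken up, what the gap is in electronic energy serves as the estimate in the zero-point-corrected energy, and eight of ten stay within 0.3 kcal/mol of that; a single barrier is another matter: its median move, 1.6 kcal/mol, is at least twice the gap's, 0.1 kcal/mol; these numbers leave aside how near the harmonic treatment comes to the truth.

With 0.4 kcal/mol, the move of this pair's gap lies beyond the allowance of 0.3 kcal/mol; and the order stands: the lower barrier is the ethoxycarbonyl member's in electronic energy and in the zero-point-corrected energy.

How often such an estimate holds was counted on some computed cases of the class; for further cases it may hold less often.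

Outside that comparison, on the same geometries, the more reliable ωB97M-V/def2-TZVP gives electronic barriers of 20.1 kcal/mol for the isopropyl member and 12.1 kcal/mol for the ethoxycarbonyl member.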